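The structures of `CC(C)C/[CH:7]=[CH:3]/[CH2:5][SiH2:4]C>>CC(C)C[C@H:7]([SiH2:4]C)[CH:3]=[CH2:5]` put a methyl group and two hydrogens on the silicon atom Si4, whose fourth bond goes to the methylene carbon C5. C5 is joined by a single bond to C3, and C3, with one hydrogen, is joined by a double bond to C7. C7 carries one hydrogen and an isobutyl group. On the right-hand side, Si4 stands on C7, whose other three neighbours are the isobutyl group, one hydrogen and C3, while C3 and C5 make up a terminal vinyl group. C7 now holds four different groups, and the drawing gives it one configuration. The methyl group and the two hydrogens stay on Si4 on both sides, and the isobutyl group is untouched, so the two structures are isomers. Si4-C5 breaks, and Si4-C7 is the new bond. C3-C7 drops to a single bond, and C5-C3 gains double-bond character. The step drawn here, read from left to right, is a 1,3-silyl shift of an allylsilane. Silicon therefore passes from one end of the three-carbon unit C5, C3, C7 to the other, and the double bond moves by one position along the same three carbons.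

The drawing shows only the two ends of the step; the path between them is the matter of the calculation. The level is B3LYP-D3(BJ)/def2-SVP in the gas phase and the energies are given in electronic energy, unless something else is named; a barrier is counted from the minimum at the reactant end of the path. The bond orders are of Wiberg's kind, in the IAO basis. The atom to look at is Si4, with its bonds to C5 and C7: 24% into the stretch of the path in which the bonds change, the electronic energy at B3LYP-D3(BJ)/def2-SVP in the gas phase stands at 37.2 kcal/mol above the minimum at the reactant end of the path; Si4-C7 is 2.58 Å long (bond order 0.07), Si4-C5 is 2.01 Å long (0.67). Where on the way does the transition state lie? The transition state comes at 53% of the stretch of the path in which the bonds change. How far have the bond changes come there? Judged by how far the bond changes have come at the transition state, 52% on average (under 40% early, over 60% late), the transition state is central; the per cent of the stretch says where it lies on the way, which is another measure. How high does the transition state stand? The calculation gives a barrier of 49.6 kcal/mol in electronic energy above the minimum at the reactant end of the path at B3LYP-D3(BJ)/def2-SVP in the gas phase. Beside it stands a barrier of 47.3 kcal/mol in electronic energy above the minimum at the reactant end of the path at ωB97M-V/def2-TZVP//B3LYP-D3(BJ)/def2-SVP in the gas phase. Along the path the bonds change in one stage. Beyond the transition state, Si4 is again the atom to look at: 98% into the stretch of the path in which the bonds change, the electronic energy at B3LYP-D3(BJ)/def2-SVP in the gas phase stands at 25.6 kcal/mol above the minimum at the reactant end of the path; Si4-C7 is 1.99 Å long (bond order 0.78), Si4-C5 is 2.83 Å long (0.05). The point at 98% of that stretch is not the path's end: its energy stands 21.3 kcal/mol above the minimum at the product end of the path. The step has a reaction energy of 4.3 kcal/mol in electronic energy between the minima at the two ends of the path at B3LYP-D3(BJ)/def2-SVP in the gas phase.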